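How do `C/C=C/C=C/OC` and `C#CC#N` join, which carbon goes to which, and how high is each way?

Let us start with what the drawing shows. In `CO/[CH:5]=[CH:1]/[CH:6]=[CH:4]/C` the chain of four carbons runs C5, C1, C6, C4, with double bonds at C1-C5 and C4-C6. A methoxy group sits on C5 and a methyl group sits on C4. In `N#C[C:9]#[CH:3]` a triple bond joins C9 and C3: C9 carries the cyano group and C3 carries a hydrogen.

Each end of the chain can reach either carbon of the triple bond, and that gives the fork. Path 1, `CO/[CH:5]=[CH:1]/[CH:6]=[CH:4]/C.N#C[C:9]#[CH:3]>>CO[C@@H:5]1[CH:1]=[CH:6][C@H:4](C)[CH:3]=[C:9]1C#N`, forms C4-C3 and C5-C9 and leads to `CO[C@@H]1C=C[C@H](C)C=C1C#N`. Path 2, `CO/[CH:5]=[CH:1]/[CH:6]=[CH:4]/C.N#C[C:9]#[CH:3]>>CO[C@@H:5]1[CH:1]=[CH:6][C@H:4](C)[C:9](C#N)=[CH:3]1`, forms C4-C9 and C5-C3 and leads to `CO[C@@H:5]1[CH:1]=[CH:6][C@H:4](C)[C:9](C#N)=[CH:3]1`. Along the chain and in the alkyne both paths make the same changes: C6-C1 rises to a double bond, C4-C6 and C1-C5 drop to a single bond, and C9-C3 drops from a triple to a double bond. At the transition state of each path the reacting atoms form a ring of six atoms.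

What might one expect from these groups? The forecaster reasoned that the methoxy group would raise electron density along the chain, and that the remote terminus C4 would feel it most for bond making. It reasoned that the cyano group would pull from the carbon that carries it, and that C3 would accept a new bond best. The forecaster expected that the contact between C4 and C3 would be the most favourable one, and that C5-C9 would then close the ring. The forecaster thought that the methyl group on C4 would favour the opposite pairing as a mild donor. It judged that an alkyl group would be a far weaker director than an alkoxy group, and that the methyl group would narrow the gap without erasing it. The forecaster expected that path 1 would have the lower barrier, and that a gap would remain.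

The level is ωB97M-V/def2-TZVP//B3LYP-D3(BJ)/def2-SVP in the gas phase and the energies are given in electronic energy, unless something else is named; a barrier is counted from the separated molecules. Concerning the two barriers, the blind forecast that path 1 would have the lower barrier holds: the barrier in electronic energy above the separated molecules at ωB97M-V/def2-TZVP//B3LYP-D3(BJ)/def2-SVP in the gas phase on path 1, 16.7 kcal/mol, is lower than that on path 2, 18.5 kcal/mol. The blind forecast of 2.5 kcal/mol for the gap by which path 1 would lie below the other, both barriers taken in electronic energy above the separated molecules at ωB97M-V/def2-TZVP//B3LYP-D3(BJ)/def2-SVP in the gas phase, came out 0.7 kcal/mol too large, which counts as a hit.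

Now let us follow each path to its saddle point, beginning with the one that joins C4 to C3. The optimised structure on this path shows 2.05 Å for C4-C3 and 2.64 Å for C5-C9 at the transition state of path 1. C4-C3 is further along than C5-C9 at the transition state of path 1. For how far each bond has come, by bond order is meant the Wiberg bond order in the IAO basis, at B3LYP-D3(BJ)/def2-SVP. On average the two forming bonds stand at 28% of their change in bond order at the transition state of path 1, with a synchronicity of 0.52 at the transition state of path 1.

The other path joins C4 to C9, and its optimised structure has 2.49 Å for C4-C9 and 2.07 Å for C5-C3 at the transition state of path 2. C5-C3 is further along than C4-C9 at the transition state of path 2. On average the two forming bonds stand at 30% of their change in bond order at the transition state of path 2, with a synchronicity of 0.72 at the transition state of path 2.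

With both paths followed to their saddle points, path 1 is favoured over path 2, of the paths computed. The barrier in electronic energy above the separated molecules at ωB97M-V/def2-TZVP//B3LYP-D3(BJ)/def2-SVP in the gas phase of path 1 lies 1.8 kcal/mol below that of path 2.

What sets the two saddle points apart? Take the progress of the forming bonds: the mean share of their change in bond order that the two forming bonds have made at the transition state of path 2, 30%, and that at the transition state of path 1, 28%, are about the same. Their balance is the next question, and here the synchronicity at the transition state of path 1, 0.52, is smaller than that at the transition state of path 2, 0.72. As for the position along the path, the transition state is early in both paths. Turning to the two products, the reaction energy in electronic energy between the separate, relaxed molecules of the two sides at ωB97M-V/def2-TZVP//B3LYP-D3(BJ)/def2-SVP in the gas phase on path 2, -61.6 kcal/mol, and that on path 1, -61.5 kcal/mol, are about the same. One further pair of barriers remains: the barrier in electronic energy above the separated molecules at B3LYP-D3(BJ)/def2-SVP in the gas phase on path 2, 11.8 kcal/mol, is higher than that on path 1, 9.3 kcal/mol.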